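The reactant `[H]/[N:6]=[CH:1]/[O:8][C:7](=O)[CH3:4]` is an acetyl group joined through an oxygen atom to an imine carbon. C7 is the acyl carbon: it carries its own carbonyl oxygen, the methyl carbon C4 and the bridging oxygen O8. O8 is bonded on its other side to C1, and C1 is doubly bonded to N6, which bears one hydrogen. H4 is one of the three hydrogens on C4. The products are `[CH2:4]=[C:7]=O`, built from C4 and C7, and `[NH2:6][CH:1]=[O:8]`, built from N6, C1 and O8. Reading reactant against products, N6-H4 forms, C4-H4 breaks and C7-O8 breaks. C4-C7 rises to a double bond, O8-C1 rises to a double bond, and C1-N6 drops to a single bond. The atoms N6, C1, O8, C7, C4 and H4 close a ring of six atoms at the transition state.

From the structures alone, the forecaster reasoned that all six ring atoms would share a single cyclic shift of electrons, so that it expected no intermediate on the way. The forecaster argued that the fragment leaving with O8 would take on amide-like character, with negative charge shared between O8 and N6, and that this should ease the cleavage at C7-O8. The forecaster held that N6 would become basic only as that bond loosens. It therefore expected C7-O8 to change before C4-H4. The forecaster judged that the cumulene product should make the step cost energy, and that the six-membered ring would keep the saddle point from lying at the product end; the guess was a central position. For the height, the forecaster assumed that a nitrogen acceptor and a stabilised leaving fragment should bring the barrier below that of a plain ester pyrolysis.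

Two conventions are needed to follow the path: by bond order is meant the Wiberg bond order in the IAO basis, by charge the IAO charge, and unless something else is named, an energy here is an electronic energy at B3LYP-D3(BJ)/def2-SVP in the gas phase, and a barrier is counted from the minimum at the reactant end of the path.

The place to look is the top of the profile, where H4 stands between C4 and N6 while O8 is still held by C7: at 37% of the stretch of the path in which the bonds change the electronic energy at B3LYP-D3(BJ)/def2-SVP in the gas phase is 29.8 kcal/mol above the minimum at the reactant end of the path, with N6-H4 at 1.24 Å (bond order 0.51), C4-H4 at 1.50 Å (0.36), C7-O8 at 1.68 Å (0.54). For the climb the calculation gives a barrier of 29.8 kcal/mol in electronic energy above the minimum at the reactant end of the path at B3LYP-D3(BJ)/def2-SVP in the gas phase. A single-point energy on the same geometry gives a barrier of 33.8 kcal/mol in electronic energy above the minimum at the reactant end of the path at ωB97M-V/def2-TZVP//B3LYP-D3(BJ)/def2-SVP in the gas phase. On the height, the blind forecast of 42.0 kcal/mol for the barrier in electronic energy above the minimum at the reactant end of the path at B3LYP-D3(BJ)/def2-SVP in the gas phase came out 12.2 kcal/mol too high. On the place of the saddle point, the blind forecast that the transition state would be central holds: judged by how far the bond changes have come, the transition state is central.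

What remains to be asked is how the two bonds to H4 relate to each other. According to the calculation, along the path C4-H4 and N6-H4 change together. On the sequence involving the bond to oxygen, the blind forecast that C7-O8 would change before C4-H4 along the path has the numbers leaning against it: at the transition state they put C4-H4 ahead, though not by enough on every measure for a firm call.

Next comes the product end of the stretch, where the distance between the two fragments and the position of H4 on nitrogen are the things to inspect: at 98% of the stretch of the path in which the bonds change the electronic energy at B3LYP-D3(BJ)/def2-SVP in the gas phase is 13.8 kcal/mol above the minimum at the reactant end of the path, with N6-H4 at 1.02 Å (bond order 0.85), C4-H4 at 2.17 Å (0.04), C7-O8 at 2.26 Å (0.10). On the form of the whole path, the blind forecast that the path would run in one stage holds: along the path the bonds change in one stage.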